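The fluoro member: `COC(=O)[C:1]1=[C:5](F)[O:8][C:10](=[O:7])[C:2]1=[O:3]>>COC(=O)[C:1]([C:5](F)=[O:8])=[C:2]=[O:3].[C-:10]#[O+:7]`. The chloro member: `COC(=O)[C:1]1=[C:5](Cl)[O:8][C:10](=[O:7])[C:2]1=[O:3]>>COC(=O)[C:1]([C:5](Cl)=[O:8])=[C:2]=[O:3].[C-:10]#[O+:7]`. The two reactions drawn here belong to one class: read from left to right, each is a loss of carbon monoxide from a furan-2,3-dione to an alpha-oxoketene.

Common to both members is a five-membered ring of four carbons and one oxygen, carrying a methyl ester group and two carbonyl groups. C1 bears the ester group and is double-bonded to C5; C5 is joined to the ring oxygen O8; O8 is joined to the carbonyl carbon C10, which holds O7; C10 is joined to another carbonyl carbon, C2, which holds O3; and C2 closes the ring at C1. In both members two bonds break, O8-C10 and C10-C2, and no bond forms. C10 and O7 leave the ring as one molecule, and C10-O7 becomes a triple bond. What remains of the ring opens into a chain: C1-C5 drops to a single bond, O8-C5 rises to a double bond, and C2-C1 rises to a double bond. The one group changed is the halogen on C5: fluorine in the fluoro member, chlorine in the chloro member. C5 stands in neither broken bond; it is bonded to O8, one end of O8-C10. The products of each member are carbon monoxide and an open-chain ketene, in which C1 bears the ester group, the ketene carbon C2 with O3, and the carbonyl carbon C5 with O8 and the halogen.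

The barriers are told in electronic energy, in the gas phase; a gap is called only where it is larger than 1.0 kcal/mol; both members' barriers are counted from the reactant at its lowest located minimum; one set of geometries, from B3LYP-D3(BJ)/def2-SVP, serves both levels. At M06-2X/def2-TZVP, the fluoro member has a barrier of 15.8 kcal/mol and the chloro member one of 21.7 kcal/mol: the two lie 5.9 kcal/mol apart, and the fluoro member has the lower barrier. The fluoro member's barrier stands at 15.3 kcal/mol and the chloro member's at 21.1 kcal/mol at ωB97M-V/def2-TZVP; between the two lies a gap of 5.8 kcal/mol, the fluoro member being the lower. The fluoro member's barrier moves by -0.5 kcal/mol from M06-2X/def2-TZVP to ωB97M-V/def2-TZVP, the chloro member's by -0.6 kcal/mol; the gap between the two, counted as the chloro member's barrier less the fluoro member's, changes from +5.9 kcal/mol to +5.8 kcal/mol, by 0.1 kcal/mol. With 345 pairs of 238 reactions of this class counted, the sizes of the moves have these medians: 1.2 kcal/mol for a barrier, 0.2 kcal/mol for a gap; for eight of ten gaps the move is 0.6 kcal/mol or less; counted over the 196 pairs whose gap is called at M06-2X/def2-TZVP: the same order at ωB97M-V/def2-TZVP in 186, the other order in none, too close to call in 10; the count holds this pair too. For a further pair of this class, carry the gap over from M06-2X/def2-TZVP to ωB97M-V/def2-TZVP unchanged and allow 0.6 kcal/mol, which covers eight cases of ten; a single barrier is another matter: its median move, 1.2 kcal/mol, is at least twice the gap's, 0.2 kcal/mol; these numbers are on the change of level alone, not on how true either level is. Here the gap moves by 0.1 kcal/mol and so lies within the 0.6 kcal/mol that eight of ten keep; the order of the two holds, with the fluoro member the lower at M06-2X/def2-TZVP as at ωB97M-V/def2-TZVP.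

How often such an estimate holds was counted on some computed cases of the class; for further cases it may hold less often.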